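`C[C@H:6]([C:7](CC#N)=[O:5])[Si:3](C)(C)C>>C/[CH:6]=[C:7](\CC#N)[O:5][Si:3](C)(C)C`

`COC[C:7](=[O:5])[C@H:6](C)[Si:3](C)(C)C>>COC/[C:7]([O:5][Si:3](C)(C)C)=[CH:6]\C`

Each of the two reactions drawn here, read from left to right, is a 1,3-shift of a silyl group from carbon to oxygen.

The single change between the two structures is the group on C7: a cyanomethyl group in the cyanomethyl member, a methoxymethyl group in the methoxymethyl member. In the cyanomethyl member, a methylene carbon links C7 to a cyano group; in the methoxymethyl member, a methylene carbon links C7 to a methoxy oxygen. Each reactant is a ketone, with C7 as the carbonyl carbon and O5 as the carbonyl oxygen. C7 is also bonded to C6, which carries a hydrogen, a methyl group and a trimethylsilyl group, the last attached through Si3. The four atoms Si3, C6, C7 and O5 make up an open chain in this order, with Si3 and O5 at its ends. In both reactions, Si3-O5 forms and Si3-C6 breaks. C7-O5 drops to a single bond, and C6-C7 rises to a double bond. The changed group stands directly on C7, an atom with no bond that forms or breaks. C7 is bonded to both atoms that exchange the bond to Si3. Each product is a silyl enol ether, with C6 bearing its hydrogen and methyl group, and C7 bearing O5 and the changed group.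

One set of geometries, from the gas phase, serves both media; the kind of energy and the level stay the same throughout: electronic energy, at B3LYP-D3(BJ)/def2-SVP; a gap is called only where it is larger than 1.0 kcal/mol; a barrier means, for both members, the height above the reactant at its lowest located minimum.

The barriers in the gas phase are 34.9 kcal/mol for the cyanomethyl member and 33.5 kcal/mol for the methoxymethyl member, a gap of 1.4 kcal/mol with the methoxymethyl member as the lower.

For the cyanomethyl member the barrier in a conductor-like polarizable continuum model of toluene is 35.3 kcal/mol, for the methoxymethyl member it is 33.9 kcal/mol: the methoxymethyl member has the lower barrier, by 1.4 kcal/mol.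

From the gas phase to the conductor-like model of toluene the cyanomethyl member's barrier moves by +0.4 kcal/mol and the methoxymethyl member's by +0.4 kcal/mol; the gap, the methoxymethyl member's barrier less the cyanomethyl member's, stays at -1.4 kcal/mol: unchanged to the tenth.

Over 150 counted pairs, made of 150 reactions of this class, a gap moves by 0.3 kcal/mol in the median where a barrier moves by 0.4 kcal/mol (sizes alone), and by 0.6 kcal/mol or less in eight pairs of ten; where the gap is called in the gas phase, in 98 pairs, the order holds in the conductor-like model of toluene in 92, turns in none and is too close to call in 6; this pair is among those counted.

When a further pair of the class is taken up, take the gap in the gas phase as the estimate of the gap in the conductor-like model of toluene, usually to within 0.6 kcal/mol; the barriers themselves move somewhat further: 0.4 kcal/mol in the median against 0.3 kcal/mol, less than twice as far; the 0.6 kcal/mol comes from the spread of the gaps' moves and says nothing of the error of the continuum model.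

The gap of this pair moves by 0.0 kcal/mol, which lies within the 0.6 kcal/mol that covers eight cases of ten; the methoxymethyl member has the lower barrier in the gas phase and in the conductor-like model of toluene alike: the order holds.

How often such an estimate holds was counted on some computed cases of the class; for further cases it may hold less often.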